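Notes to self. Bonds to make and break in `C[C:6]#[N+:1][N-:2][C:5](c1cccnc1)=[O:7]>>C[c:6]1[n:1][n:2][c:5](-c2cccnc2)[o:7]1`: C6-O7 forms, and no bond is drawn as breaking outright. The rest is a reshuffling of bond orders. Reading the ring with alternating double bonds, C5-O7 starts as a carbonyl double bond and drops to a single bond. N2-C5 starts single and rises to a double bond. C6-N1 is drawn triple on the left and double in the ring.

On the left, the open chain runs C6, N1, N2, C5, O7, with a plus charge on N1 and a minus charge on N2. The methyl group stands on C6 and the pyridine ring on C5. On the right both formal charges are gone. O7 reaches back to C6, so the two ends of the chain join. The product is a five-membered ring.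

The step drawn here, read from left to right, is a ring closure of an N-acyl nitrile imine to a 1,3,4-oxadiazole.

Open questions for this step. How high is the climb from the open chain to the saddle point? From which starting point is it counted? How far does the figure move when the same structures go to other levels?

For these notes, energies are given in electronic energy at ωB97M-V/def2-TZVP//B3LYP-D3(BJ)/def2-SVP in the gas phase, unless something else is named, and a barrier is counted from the reactant at its lowest located minimum. On that footing, the calculation has a barrier of 5.1 kcal/mol in electronic energy above the reactant at its lowest located minimum at ωB97M-V/def2-TZVP//B3LYP-D3(BJ)/def2-SVP in the gas phase.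

Now the zero. One molecule goes in, so the count has no separated partners and no complex to weigh. What remains to look at is the minimum at the reactant end of the path. Counted from there, the step has a barrier of 4.9 kcal/mol in electronic energy above the minimum at the reactant end of the path at ωB97M-V/def2-TZVP//B3LYP-D3(BJ)/def2-SVP in the gas phase.

Next the level, with the energy taken again on unchanged structures. Keeping the structures of the saddle point and of the minima on both sides as B3LYP-D3(BJ)/def2-SVP gave them, the barrier in electronic energy above the reactant at its lowest located minimum in the gas phase is 7.0 kcal/mol at B3LYP-D3(BJ)/def2-SVP, 8.3 kcal/mol at M06-2X/def2-TZVP, 6.5 kcal/mol at ωB97X-D/6-311+G(d,p) and 5.1 kcal/mol at ωB97M-V/def2-TZVP.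

Two of these levels also get a direct comparison with the level that made the geometries. Set against B3LYP-D3(BJ)/def2-SVP, M06-2X/def2-TZVP//B3LYP-D3(BJ)/def2-SVP raises the barrier, counted from the reactant at its lowest located minimum, by 1.3 kcal/mol, both in electronic energy in the gas phase. Set against B3LYP-D3(BJ)/def2-SVP, ωB97X-D/6-311+G(d,p)//B3LYP-D3(BJ)/def2-SVP moves the barrier, counted from the reactant at its lowest located minimum, by 0.5 kcal/mol, which counts as about the same, both in electronic energy in the gas phase.

That leaves the other end of the path, the ring product. The step comes with a -31.6 kcal/mol reaction energy in electronic energy between the minima at the two ends of the path at B3LYP-D3(BJ)/def2-SVP in the gas phase. The path ends on a -39.6 kcal/mol reaction energy in electronic energy between the minima at the two ends of the path at ωB97M-V/def2-TZVP//B3LYP-D3(BJ)/def2-SVP in the gas phase.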